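`C/[CH:7]=[CH:1]\N.N=[C:4]=[O:8]`

Which groups sit on the reacting atoms? An amino group stands on C1 and a methyl group on C7, the two ends of a carbon-carbon double bond, and C4 of the other molecule carries a nitrogen with one hydrogen by a double bond and O8 by another double bond: `C/[CH:7]=[CH:1]\N.N=[C:4]=[O:8]>>[H]/N=[C:4]1/[O:8][CH:1](N)[CH:7]1C`. The bonds that change in this step: a carbon-carbon bond forms, a carbon-oxygen bond forms, a carbon-carbon double bond becomes a single bond and a carbon-oxygen double bond becomes a single bond; the members of its class, steps that start from two molecules, drawn from a public data set and recomputed here, share this pattern. The sorting looks at the changing bonds and at which of them share an atom, at nothing beyond in the molecules; the members hold up to 10 non-hydrogen atoms.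

What are the two molecules? One is a chain of three carbons with an amino group at its end. Each of its two alkene carbons, C1 and C7, bears one hydrogen, and the methyl and amino groups are drawn on the same side of the double bond. The other is isocyanic acid, with C4 between its nitrogen and O8.

Which atoms join? C7 meets C4, and C7-C4 forms; C1 meets O8, and C1-O8 forms. C1-C7 drops to a single bond, and C4-O8 drops to a single bond. The reacting atoms form a ring of four atoms at the saddle point.

What is new in the product? It holds a four-membered ring, an oxetane, closed through the two new bonds. C1 now bears O8 beside its amino group, C7 bears C4 beside its methyl group, and C4 carries its nitrogen, with that atom's hydrogen, as an imine outside the ring.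

Barriers from the separated molecules, in electronic energy, in the gas phase, on geometries optimised at B3LYP-D3(BJ)/def2-SVP. This step's barrier reads 31.1 kcal/mol at M06-2X/def2-TZVP and 29.6 kcal/mol at ωB97M-V/def2-TZVP, a move by -1.5 kcal/mol. Of its class 193 steps are computed alike: for them that move has a median of -1.5 kcal/mol, and eight of ten lie between -2.3 kcal/mol and -0.9 kcal/mol: this step lies inside that span. What to allow for on a next step of this class computed alike: 0.8 kcal/mol around the barrier at M06-2X/def2-TZVP with the class's median added, as in eight of ten or more of these steps. Left as it stands, this step's 31.1 kcal/mol at M06-2X/def2-TZVP lies 1.5 kcal/mol from its barrier at ωB97M-V/def2-TZVP; the class's median added gives a sum of 29.6 kcal/mol, 0.0 kcal/mol away: within the allowance. This step belongs to the 193 steps counted.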